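`[CH2:3]=[CH:7][CH:9]=[CH2:8].Fc1ccc(C[CH:1]=[O:6])cc1`

C8, a terminal carbon of the diene, carries either two hydrogens or one hydrogen and one fluorine, while C1, the aldehyde carbon, carries a methylene group linked to a fluorinated benzene ring in both reactions. The hydrogen member is `[CH2:3]=[CH:7][CH:9]=[CH2:8].Fc1ccc(C[CH:1]=[O:6])cc1>>Fc1ccc(C[C@H:1]2[CH2:3][CH:7]=[CH:9][CH2:8][O:6]2)cc1`, built from the diene `C=CC=C` and the aldehyde `O=CCc1ccc(F)cc1`. The fluoro member is `F/[CH:8]=[CH:9]/[CH:7]=[CH2:3].Fc1ccc(C[CH:1]=[O:6])cc1>>Fc1ccc(C[C@H:1]2[CH2:3][CH:7]=[CH:9][C@H:8](F)[O:6]2)cc1`, with the diene `[CH2:3]=[CH:7]/[CH:9]=[CH:8]/F` and the same aldehyde. In each reaction, C3-C1 forms between a diene end and the aldehyde carbon, and C8-O6 forms between the other diene end and the oxygen. C1-O6 drops to a single bond, C3-C7 and C9-C8 drop to single bonds, and C7-C9 rises to a double bond inside a six-membered ring. The one change therefore sits directly on an atom that gains a bond.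

From the structures one would expect fluorine to pull electron density out of the diene through the sigma framework. That pull should make the diene less nucleophilic and the formation of C3-C1 less favourable. Lone-pair donation from fluorine was thought to be weak and to compensate only in part. The forecaster reasoned that the fluorine lone pairs would repel the oxygen lone pairs as C8-O6 develops. It judged that any stabilization of the finished ether carbon could not repay this repulsion at the transition state because the bond would still be long there. Both effects should point the same way. The forecaster concluded that the hydrogen member would have the lower barrier, and that a gap of definite size would separate the two.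

Unless something else is named, an energy here is an electronic energy at ωB97M-V/def2-TZVP on geometries from B3LYP-D3(BJ)/def2-SVP in the gas phase and a barrier is counted from the separated molecules. The blind forecast that the hydrogen member would have the lower barrier does not hold: the barrier in electronic energy above the separated molecules at ωB97M-V/def2-TZVP//B3LYP-D3(BJ)/def2-SVP in the gas phase for the fluoro member, 21.0 kcal/mol, is lower than that for the hydrogen member, 25.0 kcal/mol. On the size of the gap, the blind forecast of 1.5 kcal/mol for the gap by which the hydrogen member would lie below the other, both barriers taken in electronic energy above the separated molecules at ωB97M-V/def2-TZVP//B3LYP-D3(BJ)/def2-SVP in the gas phase, came out 5.5 kcal/mol too large. With fluorine on C8, the barrier in electronic energy above the separated molecules at ωB97M-V/def2-TZVP//B3LYP-D3(BJ)/def2-SVP in the gas phase of the fluoro member lies 4.0 kcal/mol below that of the hydrogen member.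

The bond to examine next is the one that forms at the substituted carbon. Bond orders are Wiberg bond orders in the IAO basis, at B3LYP-D3(BJ)/def2-SVP. For C8-O6, the share of its change in bond order that C8-O6 has made at the transition state of the hydrogen member, 36%, is larger than that at the transition state of the fluoro member, 30%. The other new bond is C3-C1: the two members are about the same in the mean share of their change in bond order that the two forming bonds have made and the share of its change in bond order that C3-C1 has made, all at the transition state. At the transition state of the fluoro member, C3-C1 is further along than C8-O6. The evenness of the two bond changes appears in the synchronicity: the synchronicity at the transition state of the hydrogen member, 0.87, is larger than that at the transition state of the fluoro member, 0.79. The products `Fc1ccc(C[C@H]2CC=CCO2)cc1` and `Fc1ccc(C[C@H]2CC=C[C@H](F)O2)cc1` end the step, and the reaction energy in electronic energy between the separate, relaxed molecules of the two sides at ωB97M-V/def2-TZVP//B3LYP-D3(BJ)/def2-SVP in the gas phase for the hydrogen member, -28.2 kcal/mol, is higher than that for the fluoro member, -37.5 kcal/mol. The level used for the geometries gives its own pair of barriers: the barrier in electronic energy above the separated molecules at B3LYP-D3(BJ)/def2-SVP in the gas phase for the fluoro member, 14.9 kcal/mol, is lower than that for the hydrogen member, 18.7 kcal/mol.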